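`CC(=O)[C:1]1=[CH:9][C:6](=O)[C@@H:4]1F`

A: Start with the drawing. The reactant is a four-membered ring. C1 carries an acetyl group and is doubly bonded to C9, which bears one hydrogen. C6 is the ring carbonyl carbon, and C4, joined to both C6 and C1, carries the fluorine and a hydrogen.

B: And the right-hand side?

A: The step as drawn is `CC(=O)[C:1]1=[CH:9][C:6](=O)[C@@H:4]1F>>CC(=O)/[C:1]([CH:9]=[C:6]=O)=[CH:4]/F`. On the right, C4 still carries the fluorine and C1 still carries the acetyl group. C9 and C6 now form an open arm on C1, with the oxygen at its tip.

B: Give it a name.

A: As drawn, from left to right, this step is an electrocyclic ring opening of a cyclobutenone to a vinylketene.

B: Which bonds are involved?

A: C6-C4 breaks, C6-C9 rises to a double bond, C1-C4 rises to a double bond, and C9-C1 drops to a single bond.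

B: What could one foresee from the structures alone?

A: The forecaster reasoned that the step would run in a single stage, with one saddle and no intermediate.

B: What would set the height of that saddle?

A: The forecaster inferred from the product that the fluorine would have to turn inward. Its lone pairs should then push into the breaking bond and raise the transition state. The forecaster reasoned that the hydrogen turning inward would be the cheaper rotation.

B: And the acetyl group on C1?

A: The forecaster reasoned that it would conjugate with the new pi system and accept electron density. That should soften the barrier somewhat. It reasoned that the group would leave the breaking bond alone. The forecaster assumed a base cost for opening the ring and a penalty for the inward fluorine. The forecaster concluded that the penalty would outweigh the softening. The barrier should then stand above that of a plain cyclobutenone opening.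

B: Where would the saddle lie on that picture?

A: The forecaster reasoned that the repulsion would grow as the bond lengthened and the fluorine swung in. The saddle should sit around the midpoint of the rotation. The transition state should be central.

B: Now the calculation. What are the conventions?

A: From here on, energies are given in electronic energy at B3LYP-D3(BJ)/def2-SVP in the gas phase, unless something else is named, and a barrier is counted from the minimum at the reactant end of the path. For the bonds, bond orders are Wiberg bond orders in the IAO basis and charges are IAO charges.

B: Follow the path from the reactant end. What is there to look at?

A: The bond to watch is C6-C4, the one that breaks. At 26% of the stretch of the path in which the bonds change the electronic energy at B3LYP-D3(BJ)/def2-SVP in the gas phase is 23.9 kcal/mol above the minimum at the reactant end of the path, with C6-C4 at 1.87 Å (bond order 0.70).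

B: Where does the transition state lie?

A: The transition state comes at 52% of the stretch of the path in which the bonds change. The blind forecast that the transition state would be central holds: judged by how far the bond changes have come, the transition state is central.

B: And the midpoint of the change in the breaking bond?

A: C6-C4 reaches half of its change at 47% of the stretch of the path in which the bonds change.

B: How high is the saddle?

A: The calculation finds a barrier of 32.0 kcal/mol in electronic energy above the minimum at the reactant end of the path at B3LYP-D3(BJ)/def2-SVP in the gas phase. Beside it stands a barrier of 36.0 kcal/mol in electronic energy above the minimum at the reactant end of the path at ωB97M-V/def2-TZVP//B3LYP-D3(BJ)/def2-SVP in the gas phase. As for the height, the blind forecast of 38.0 kcal/mol for the barrier in electronic energy above the minimum at the reactant end of the path at B3LYP-D3(BJ)/def2-SVP in the gas phase lies 6.0 kcal/mol over the calculated value.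

B: And the number of stages?

A: The blind forecast that the path would run in one stage holds: the path has a single stage.

B: What is there to see past the saddle?

A: Look once more at C6-C4. At 100% of the stretch of the path in which the bonds change the electronic energy at B3LYP-D3(BJ)/def2-SVP in the gas phase is 14.7 kcal/mol above the minimum at the reactant end of the path, with C6-C4 at 2.47 Å (bond order 0.10). The point at 100% of that stretch is not the path's end: its energy stands 25.3 kcal/mol above the minimum at the product end of the path. The step has a -10.6 kcal/mol reaction energy in electronic energy between the minima at the two ends of the path at B3LYP-D3(BJ)/def2-SVP in the gas phase.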